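The drawing settles this much: `CCCC(=O)[N:5]=[S@:1](C)[CH2:6][CH:3]=[CH2:9]>>CCCC(=O)[N:5]([CH2:9][CH:3]=[CH2:6])[S:1]C`. N5 carries an acyl group and stands double-bonded to S1. S1 also bears a methyl group and, through C6, an allyl chain whose double bond is C9-C3. Which bonds must change? C9-N5 forms and C6-S1 breaks, while C3-C6 rises to a double bond and C9-C3 drops to a single bond.

The step drawn here, read from left to right, is a [2,3] rearrangement of an allyl sulfilimine to an N-allyl sulfenamide.

What would one expect from these structures alone? The forecaster reasoned that a weak and polarized sulfur-nitrogen double bond would give way to ordinary single bonds. It argued that the acyl group should make the product amide especially stable, and it concluded that the step should be exothermic. For the barrier, the forecaster thought that a nucleophilic nitrogen and a weak sulfur-carbon bond would make the reorganization easy. It reasoned that the acyl group should raise the barrier somewhat, but that the favourable thermodynamics and the preorganized geometry should hold it down.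

A sceptic now needs two things: how high the climb is, and from what zero it is counted. Unless something else is named, an energy here is an electronic energy at ωB97M-V/def2-TZVP on geometries from B3LYP-D3(BJ)/def2-SVP in the gas phase, and a barrier is counted from the reactant at its lowest located minimum. On that footing, the calculation finds a barrier of 24.9 kcal/mol in electronic energy above the reactant at its lowest located minimum at ωB97M-V/def2-TZVP//B3LYP-D3(BJ)/def2-SVP in the gas phase. The blind forecast of 20.0 kcal/mol for the barrier in electronic energy above the reactant at its lowest located minimum at ωB97M-V/def2-TZVP//B3LYP-D3(BJ)/def2-SVP in the gas phase came out 4.9 kcal/mol too low.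

Is a bare electronic energy the barrier to quote? Zero-point energy is the energy of vibration that a molecule keeps even in its lowest vibrational state. With that term included, the saddle point stands at a barrier of 24.0 kcal/mol in electronic energy with zero-point energy above the reactant at its lowest located minimum at ωB97M-V/def2-TZVP//B3LYP-D3(BJ)/def2-SVP in the gas phase. Enthalpy is the next kind to ask about, and it brings a barrier of 23.7 kcal/mol in enthalpy above the reactant at its lowest located minimum at ωB97M-V/def2-TZVP//B3LYP-D3(BJ)/def2-SVP in the gas phase. The harmonic treatment of free energy yields a barrier of 24.5 kcal/mol in free energy (harmonic, 1 atm) above the reactant at its lowest located minimum at ωB97M-V/def2-TZVP//B3LYP-D3(BJ)/def2-SVP in the gas phase. Does the standard state matter? Here the calculation has a barrier of 24.5 kcal/mol in free energy (harmonic, 1 M) above the reactant at its lowest located minimum at ωB97M-V/def2-TZVP//B3LYP-D3(BJ)/def2-SVP in the gas phase. And the low modes? Their treatment after Grimme yields a barrier of 24.3 kcal/mol in free energy (low modes after Grimme, 1 atm) above the reactant at its lowest located minimum at ωB97M-V/def2-TZVP//B3LYP-D3(BJ)/def2-SVP in the gas phase. On that treatment, with the other standard state, the figure is a barrier of 24.3 kcal/mol in free energy (low modes after Grimme, 1 M) above the reactant at its lowest located minimum at ωB97M-V/def2-TZVP//B3LYP-D3(BJ)/def2-SVP in the gas phase.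

One question remains about the zero, since the minimum at the reactant end of the path is a starting point of its own. Counted from there, the climb comes out as a barrier of 22.4 kcal/mol in electronic energy above the minimum at the reactant end of the path at ωB97M-V/def2-TZVP//B3LYP-D3(BJ)/def2-SVP in the gas phase.

Where does the step lead? The step has a reaction energy of -19.6 kcal/mol in electronic energy between the separate, relaxed molecules of the two sides at ωB97M-V/def2-TZVP//B3LYP-D3(BJ)/def2-SVP in the gas phase. The blind forecast of -26.0 kcal/mol for the reaction energy in electronic energy between the separate, relaxed molecules of the two sides at ωB97M-V/def2-TZVP//B3LYP-D3(BJ)/def2-SVP in the gas phase came out 6.4 kcal/mol too low. The path has a reaction energy of -18.8 kcal/mol in electronic energy between the minima at the two ends of the path at ωB97M-V/def2-TZVP//B3LYP-D3(BJ)/def2-SVP in the gas phase. The same two minima show a reaction energy of -26.3 kcal/mol in electronic energy between the minima at the two ends of the path at B3LYP-D3(BJ)/def2-SVP in the gas phase.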